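Question: for the step `N[C:1](=O)[N@H+:6](N)[O-:3]>>N[C:1](=O)[O:3][NH:6]N`, how high is the barrier at each of the levels applied to it, and how far does each of them stand from the level that gave the structures?

Answer. Start from the reactant `N[C:1](=O)[N@H+:6](N)[O-:3]` as drawn. N6 carries a formal positive charge and four neighbours: a hydrogen, an amino group, the negatively charged oxygen O3 and the carbonyl carbon C1. C1 in turn bears its carbonyl oxygen and an amino group of its own. In the product `N[NH:6][O:3][C:1](N)=O` the carbamoyl group sits on O3, and N6 is a neutral nitrogen holding a hydrogen, the amino group and O3. The formal charges of the reactant are gone.

Which bonds must change can be read from this. C1-O3 forms and N6-C1 breaks, so the carbamoyl group moves from the nitrogen to the neighbouring oxygen. At the saddle point the reacting atoms C1, O3 and N6 form a ring of three atoms. The saddle point and the minima on both sides of it were optimised at B3LYP-D3(BJ)/def2-SVP in the gas phase; each other level is a single point on those structures.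

Two things are open. What does the climb to this three-membered arrangement cost at each level? And by how much does each other level shift the value of the geometry's own level?

One convention comes before the energies: unless something else is named, an energy here is an electronic energy at B3LYP-D3(BJ)/def2-SVP in the gas phase, and a barrier is counted from the minimum at the reactant end of the path.

For the barriers, keeping the structures of the saddle point and of the minima on both sides as B3LYP-D3(BJ)/def2-SVP gave them, the barrier in electronic energy above the minimum at the reactant end of the path in the gas phase is 18.1 kcal/mol at B3LYP-D3(BJ)/def2-SVP, 17.5 kcal/mol at B3LYP/def2-SVP and 16.3 kcal/mol at ωB97M-V/def2-TZVP.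

The reaction energies come next, in the same order of levels. At the geometry's own level the calculation finds a reaction energy of -23.6 kcal/mol in electronic energy between the minima at the two ends of the path at B3LYP-D3(BJ)/def2-SVP in the gas phase. The single points on the same structures yield a reaction energy of -24.6 kcal/mol in electronic energy between the minima at the two ends of the path at B3LYP/def2-SVP//B3LYP-D3(BJ)/def2-SVP in the gas phase. The third level returns a reaction energy of -23.1 kcal/mol in electronic energy between the minima at the two ends of the path at ωB97M-V/def2-TZVP//B3LYP-D3(BJ)/def2-SVP in the gas phase.

Now the shifts of the barrier against the geometry's own level. For the second level, in electronic energy in the gas phase, the change from B3LYP-D3(BJ)/def2-SVP to B3LYP/def2-SVP//B3LYP-D3(BJ)/def2-SVP moves the barrier, counted from the minimum at the reactant end of the path, by 0.6 kcal/mol, which counts as about the same. For the third level, in electronic energy in the gas phase, the change from B3LYP-D3(BJ)/def2-SVP to ωB97M-V/def2-TZVP//B3LYP-D3(BJ)/def2-SVP lowers the barrier, counted from the minimum at the reactant end of the path, by 1.8 kcal/mol.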